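`O=C/[CH:1]=[CH:2]/Cl.C[C:5](=[O:8])[O:7][OH:6]>>O=C[C@H:1]1[C@H:2](Cl)[O:6]1.C[C:5]([OH:8])=[O:7]`

`O=C/[CH:1]=[CH:2]/Cl.FC(F)(F)[C:5](=[O:8])[O:7][OH:6]>>O=C[C@H:1]1[C@H:2](Cl)[O:6]1.FC(F)(F)[C:5]([OH:8])=[O:7]`

The pair shown is made of two reactions of a single class: from left to right as drawn, an epoxidation of an alkene by a peracid (the Prilezhaev reaction) each time.

Both the methyl member and the trifluoromethyl member have the alkene `O=C/[CH:1]=[CH:2]/Cl` on the left-hand side, with an aldehyde group on C1 and a chlorine atom on C2 of the double bond, and both have the epoxide `O=C[C@@H:1]1[O:6][C@H:2]1Cl` on the right-hand side, its ring made of C1, C2 and O6. The second molecule on the left-hand side is a peracid, `C[C:5](=[O:8])[O:7][OH:6]` in the methyl member and `[O:8]=[C:5]([O:7][OH:6])C(F)(F)F` in the trifluoromethyl member; the second on the right-hand side is the carboxylic acid, `C[C:5](=[O:7])[OH:8]` and `[O:7]=[C:5]([OH:8])C(F)(F)F` respectively. Three bonds are new on the right-hand side: C1-O6, C2-O6 and H6-O8. Two are gone: O6-H6 and O6-O7. C1-C2 drops to a single bond, O7-C5 rises to a double bond and C5-O8 drops to a single bond. The one group changed from member to member is the group on C5: methyl in the methyl member, trifluoromethyl in the trifluoromethyl member. On both sides it is bonded directly to C5, an atom whose bonds to O7 and O8 change. On the left-hand side O6 lies beyond O7, and C1 and C2 stand in the other molecule; on the right-hand side O6 too belongs to that other molecule.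

Two reaction energies within 1.0 kcal/mol of each other are too close to call; otherwise the more negative one is named as the lower; either member's reaction energy is a difference between the separate, relaxed molecules of the two sides: right-hand side less left-hand side; neither kind of energy has structures of its own: structures and harmonic frequencies are those of B3LYP-D3(BJ)/def2-SVP; the four reaction energies are computed at B3LYP-D3(BJ)/def2-SVP for the gas phase; a molecule's zero-point-corrected energy takes in, beside the electronic energy, the energy that its harmonic vibrations keep at absolute zero. The methyl member has a reaction energy of -43.6 kcal/mol in electronic energy, the trifluoromethyl member one of -47.1 kcal/mol; the difference comes to 3.5 kcal/mol, and the lower value belongs to the trifluoromethyl member. The methyl member's reaction energy in the zero-point-corrected energy amounts to -42.6 kcal/mol, the trifluoromethyl member's to -46.0 kcal/mol: a difference of 3.4 kcal/mol, and the trifluoromethyl member lies lower. The trifluoromethyl member's reaction energy less the methyl member's equals the energy of an exchange on paper, in which the trifluoromethyl member's reaction runs forwards and the methyl member's backwards. As the kind of energy changes, the methyl member's reaction energy shifts by +1.0 kcal/mol, the trifluoromethyl member's by +1.1 kcal/mol; the difference between the two changes by 0.1 kcal/mol, from -3.5 kcal/mol to -3.4 kcal/mol. For 570 pairs from 412 reactions of the class, 0.1 kcal/mol is the median size of a difference's change, 1.5 kcal/mol that of a reaction energy's shift; in eight pairs out of ten the change is 0.2 kcal/mol or less; 314 pairs can be ranked in electronic energy, and in the zero-point-corrected energy the ranking is unchanged in 288, reversed in none and lost, as too close, in 26; this pair is part of that count. Looking ahead to the next pair of this class, no correction is applied: the difference in electronic energy is taken over in the zero-point-corrected energy, and eight times out of ten that misses by 0.2 kcal/mol or less; the ranking is kept in 288 of 314 ranked pairs; one reaction energy alone shifts by 1.5 kcal/mol in the median, at least double the 0.1 kcal/mol of a difference; whether the harmonic treatment is right in itself, these counts do not say. This pair's own difference changes by 0.1 kcal/mol between the two settings, within the rule's 0.2 kcal/mol; the ranking is the same both times: the trifluoromethyl member lies lower in electronic energy and in the zero-point-corrected energy.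

How often such an estimate holds was counted on some computed cases of the class; for further cases it may hold less often.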